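`C/[N:8]=[N+:3](\C)[N-:4]C(=O)C(F)(F)F.Cl[C:7]#[CH:9]>>C[N:8]1[N:3](C)[N:4](C(=O)C(F)(F)F)[C:7](Cl)=[CH:9]1`

`COC(=O)[N-:4]/[N+:3](C)=[N:8]/C.Cl[C:7]#[CH:9]>>COC(=O)[N:4]1[N:3](C)[N:8](C)[CH:9]=[C:7]1Cl`

Read from left to right, both reactions drawn here are of one class: each is a 1,3-dipolar cycloaddition of an azimine to an alkyne.

The trifluoroacetyl member and the methoxycarbonyl member share one alkyne and one azimine skeleton. The alkyne carries chlorine on C7 and hydrogen on C9. The azimine is an open chain of three nitrogen atoms, N8, N3 and N4: N8 bears a methyl group and is double-bonded to N3, N3 bears a second methyl group and a formal positive charge, and N4 bears a formal negative charge and the varied group. In both reactions two bonds form, N8-C9 and N4-C7, and no bond breaks as drawn. N8-N3 drops to a single bond, and C9-C7 drops to a double bond. The one group that is changed stands on N4, an atom that gains a bond: a trifluoroacetyl group in the trifluoroacetyl member, a methoxycarbonyl group in the methoxycarbonyl member. In each, a carbonyl carbon is attached directly to N4, and the trifluoromethyl group or the methoxy group is bonded to that carbon. Each product is a neutral five-membered ring, N8, N3, N4, C7 and C9 in sequence, with C7 double-bonded to C9, chlorine on C7, and methyl groups on N8 and N3.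

The numbers compared are electronic energies at B3LYP-D3(BJ)/def2-SVP; one set of geometries, from the gas phase, serves both media; two barriers that lie 1.0 kcal/mol or less apart count as too close to call; both members' barriers are counted from the separated molecules. The trifluoroacetyl member's barrier stands at 8.3 kcal/mol and the methoxycarbonyl member's at 7.1 kcal/mol in the gas phase; the methoxycarbonyl member's is the lower by 1.2 kcal/mol. The barriers in a conductor-like polarizable continuum model of acetonitrile are 12.1 kcal/mol for the trifluoroacetyl member and 10.3 kcal/mol for the methoxycarbonyl member: the two lie 1.8 kcal/mol apart, and the methoxycarbonyl member has the lower barrier. The barriers move by +3.8 kcal/mol for the trifluoroacetyl member and by +3.2 kcal/mol for the methoxycarbonyl member between the gas phase and the conductor-like model of acetonitrile; the gap between the two, counted as the methoxycarbonyl member's barrier less the trifluoroacetyl member's, changes from -1.2 kcal/mol to -1.8 kcal/mol, by 0.6 kcal/mol. Across 354 counted pairs of 297 reactions in this class, the same change of medium moves a barrier by 3.7 kcal/mol in the median and a pair's gap by 1.1 kcal/mol, sizes without sign; eight of ten gaps move by 2.1 kcal/mol or less; of the 213 pairs with a called gap in the gas phase the order is the same in the conductor-like model of acetonitrile for 173, the other way round for 2 and too close to call for 38; the class's count takes in this pair too. When a further pair of the class is taken up, the gap in the gas phase stands for the gap in the conductor-like model of acetonitrile, give or take 2.1 kcal/mol in eight cases of ten; the barriers themselves move at least twice as far: 3.7 kcal/mol in the median against 1.1 kcal/mol; these numbers are on the change of medium alone, not on how true the continuum model is. With 0.6 kcal/mol, the move of this pair's gap lies within the allowance of 2.1 kcal/mol; and the order stands: the lower barrier is the methoxycarbonyl member's in the gas phase and in the conductor-like model of acetonitrile.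

How often such an estimate holds was counted on some computed cases of the class; for further cases it may hold less often.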